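`N#Cc1ccc([N:3]=[N+:2]=[N-:5])cc1.c1cc([C:8]#[CH:9])co1`

How high is the barrier for this azide and this alkyne, and how much does that number depend on the level of theory?

Good question, and we start from the drawing, before any energy. The azide has its nitrogen N3 attached to a benzene ring, and that ring carries a cyano group at the position opposite. N2, in the middle of the azide, bears the formal plus charge, and the terminal N5 bears the formal minus charge. On the alkyne, C8 carries a furan ring and the terminal C9 carries a hydrogen. Here is the reaction as drawn: `N#Cc1ccc([N:3]=[N+:2]=[N-:5])cc1.c1cc([C:8]#[CH:9])co1>>N#Cc1ccc(-[n:3]2[n:2][n:5][cH:9][c:8]2-c2ccoc2)cc1`. Compare the two sides and you find N3-C8 and N5-C9 as the new bonds, and the product holds a five-membered ring of N3, N2, N5, C9 and C8. As drawn, from left to right, this step is a 1,3-dipolar cycloaddition of an azide to an alkyne.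

The saddle point of this step and the minima on both sides were optimised at B3LYP-D3(BJ)/def2-SVP, and each other level in this answer is a single point on those geometries. That leaves two questions. How high is the barrier at each level? And how far does each figure lie from the one at the level of the geometries?

Let us begin with one convention: the level is B3LYP-D3(BJ)/def2-SVP in the gas phase, the energies are given in electronic energy and a barrier is counted from the separated molecules, unless something else is named. Our reference figure is a barrier of 12.1 kcal/mol above the separated molecules, in electronic energy at B3LYP-D3(BJ)/def2-SVP in the gas phase. Two other levels share one basis set. The first of them brings a barrier of 18.3 kcal/mol above the separated molecules, in electronic energy at B3LYP/6-31G(d)//B3LYP-D3(BJ)/def2-SVP in the gas phase. The second brings a barrier of 9.9 kcal/mol above the separated molecules, in electronic energy at B3LYP-D3(BJ)/6-31G(d)//B3LYP-D3(BJ)/def2-SVP in the gas phase. The remaining two levels form a pair of their own, one basis set after the other. One of them supplies a barrier of 16.7 kcal/mol above the separated molecules, in electronic energy at ωB97X-D/def2-SVP//B3LYP-D3(BJ)/def2-SVP in the gas phase. The other supplies a barrier of 20.2 kcal/mol above the separated molecules, in electronic energy at ωB97X-D/def2-TZVP//B3LYP-D3(BJ)/def2-SVP in the gas phase.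

Now the two ends of the step, with the levels in the same order. Our reference here is a reaction energy of -68.8 kcal/mol between the separate, relaxed molecules of the two sides, in electronic energy at B3LYP-D3(BJ)/def2-SVP in the gas phase. The first level of the shared basis set brings a reaction energy of -63.2 kcal/mol between the separate, relaxed molecules of the two sides, in electronic energy at B3LYP/6-31G(d)//B3LYP-D3(BJ)/def2-SVP in the gas phase. Its partner brings a reaction energy of -71.5 kcal/mol between the separate, relaxed molecules of the two sides, in electronic energy at B3LYP-D3(BJ)/6-31G(d)//B3LYP-D3(BJ)/def2-SVP in the gas phase. The remaining pair supplies, on one side, a reaction energy of -76.1 kcal/mol between the separate, relaxed molecules of the two sides, in electronic energy at ωB97X-D/def2-SVP//B3LYP-D3(BJ)/def2-SVP in the gas phase. On the other side stands a reaction energy of -69.0 kcal/mol between the separate, relaxed molecules of the two sides, in electronic energy at ωB97X-D/def2-TZVP//B3LYP-D3(BJ)/def2-SVP in the gas phase.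

That brings us back to the second question, and we return to the barrier, level by level. For the first level, going from B3LYP-D3(BJ)/def2-SVP to B3LYP/6-31G(d)//B3LYP-D3(BJ)/def2-SVP, in electronic energy in the gas phase, raises the barrier, counted from the separated molecules, by 6.2 kcal/mol. For its partner, going from B3LYP-D3(BJ)/def2-SVP to B3LYP-D3(BJ)/6-31G(d)//B3LYP-D3(BJ)/def2-SVP, in electronic energy in the gas phase, lowers the barrier, counted from the separated molecules, by 2.2 kcal/mol. Turning to the remaining pair, going from B3LYP-D3(BJ)/def2-SVP to ωB97X-D/def2-SVP//B3LYP-D3(BJ)/def2-SVP, in electronic energy in the gas phase, raises the barrier, counted from the separated molecules, by 4.6 kcal/mol. Finally, going from B3LYP-D3(BJ)/def2-SVP to ωB97X-D/def2-TZVP//B3LYP-D3(BJ)/def2-SVP, in electronic energy in the gas phase, raises the barrier, counted from the separated molecules, by 8.1 kcal/mol.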